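Let us put the drawn structures on the board: `C(OC(CN(c1ccccc1)[C@@H]1[C@H](C(C)(C)Oc2c1cc(cc2)C#N)[OH:5])=O)C.C[C:6]([n+:1]1ccc(cc1)N(C)C)=O.O=C(C)[O-:8]>>c12c([C@H](N(CC(=O)OCC)c3ccccc3)[C@H](C(O2)(C)C)[O:5][C:6](=O)C)cc(C#N)cc1.CC([OH:8])=O.c1[n:1]ccc(c1)N(C)C`. We read the left side one partner at a time. The substrate has a six-membered ring holding one oxygen, fused to a benzene ring that carries a cyano group. The ring carbon next to the benzene ring bears a nitrogen, and that nitrogen carries a phenyl group and a side chain ending in an ethyl ester. The next ring carbon bears the hydroxyl group, O5 with its hydrogen H5, and its other neighbour in the ring carries two methyl groups. The second partner is the acetyl dimethylaminopyridinium, a cation with the acetyl carbon C6 bonded to the ring nitrogen N1. The third is the acetate, with the negative charge drawn on O8. On the right we find the acetylated substrate, acetic acid and the neutral pyridine. Across the arrow, O5-C6 forms and H5-O8 forms, while C6-N1 breaks and O5-H5 breaks.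

The step is an acyl transfer from an acyl pyridinium ion to an alcohol, with a carboxylate taking the proton.

The forecaster had the structures, the changing bonds, the method and the questions, and no number. The forecaster inferred one asynchronous event with no stable tetrahedral intermediate. The forecaster assumed a tight ion pair on the reactant side in the gas phase. It reasoned that much of the charge attraction would be spent there. It expected neutralisation to give a strong driving force. The forecaster reasoned that the two methyl groups and the aniline substituent should hinder the approach of O5 somewhat. Keeping acetate on the hydroxyl group should also distort the ion pair. The forecaster concluded with a figure for the barrier from these points.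

For the transition state, the forecaster reasoned that a free alcohol is a poor nucleophile, so the proton should have moved substantially. It also reasoned that an alkoxide is more basic than acetate in the gas phase, so H5 should stay short of a full handover until O5 has bonded well to C6. It expected H5 to be nearly shared and tipped slightly toward acetate. It guessed one length for H5-O8 and one for O5-H5.

Now we turn to the calculation.

The neural network potential OrbMol v2 provided energies and structures. The potential mimics ωB97M-V/def2-TZVPD. A small network taught on like steps at the potential's target DFT level adjusted the electronic energies and left the geometries unchanged.

On the board we note that barriers are counted from the starting minimum, as gas-phase electronic energy; at the reactant end the molecules form one complex. How high is the climb? The computation finds an activation barrier of 8.3 kcal/mol. The blind forecast of 11.0 kcal/mol for the barrier ended up 2.7 kcal/mol too high. For the step as a whole we write down an energy of reaction of -15.5 kcal/mol, from start to end of the path, with the products together as one complex. One conformer and arrangement of the partners was followed, and a lower one may exist.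

Now the bonds, and we note that the Wiberg bond orders stem from GFN2-xTB. For the two bonds at C6, the reactant has C6-N1 measuring 1.47 Å at the reactant end of the path, and the optimised saddle point has a C6-N1 length of 1.51 Å at the saddle. Beside it we place O5-C6 at 2.10 Å in the transition state, and the product has O5-C6 at 1.36 Å at the path's product end. Under these lengths we write O5-C6 with a bond order of 0.24 in the transition state and C6-N1 with a bond order of 0.85.

Now to H5. The reactant has an O5-H5 length of 0.99 Å at the reactant end, and the saddle point shows O5-H5 at 1.28 Å at the saddle. The forecast of 1.27 Å for O5-H5 came out 0.01 Å too short. Next to that we write O5-H5 with a bond order of 0.31. On the O8 side we have H5-O8 with a bond order of 0.51, and the product shows an H5-O8 length of 0.98 Å at the product end. Back at the saddle point we read H5-O8 at 1.15 Å in the transition structure. The forecast of 1.15 Å for H5-O8 was right to the printed digit. Zero-point energy is not part of the electronic energies, while a hydrogen moves in this step. At the end of this path the pyridine has left the carbon; a shallow tetrahedral adduct on the way is not ruled out at the reference level.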